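`O=[C:2]1[CH2:6][C:3](c2ncco2)=[C:7](C(F)(F)F)[CH2:9][O:5]1`

The oxazole ring sits on C3 and the trifluoromethyl group on C7, the two carbons of the double bond in the ring. Each of those carbons has a methylene next to it: C6 beside C3, C9 beside C7. C6 is joined to the lactone carbonyl carbon C2, and C9 to the ring oxygen O5, which is joined to C2 in turn. The ring is six-membered. A synthetic chemist handed a drawing like this asks what can leave and what stays behind. Here is the step as drawn: `O=[C:2]1[CH2:6][C:3](c2ncco2)=[C:7](C(F)(F)F)[CH2:9][O:5]1>>O=[C:2]=[O:5].FC(F)(F)[C:7]([C:3](c1ncco1)=[CH2:6])=[CH2:9]`

As drawn, from left to right, this step is a retro-hetero-Diels-Alder loss of carbon dioxide from a 3,6-dihydro-2-pyranone to a diene.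

The drawing tells us which bonds are involved. C6-C2 breaks and C9-O5 breaks. C6-C3 rises to a double bond and C7-C9 rises to a double bond. C3-C7 drops to a single bond. O5-C2 rises to a double bond. The carbonyl carbon C2 leaves with its two oxygens, and the four carbons C6, C3, C7 and C9 stay behind as the diene. The oxazole ring remains on C3 and the trifluoromethyl group on C7, now the two inner carbons of that diene. To follow how far each bond has moved, by bond order is meant the Wiberg bond order in the IAO basis, by charge the IAO charge.

The forecaster reasoned that six electrons would cycle through the ring. It concluded that the step should run in a single stage with no intermediate. The forecaster thought that C9-O5 would lengthen more easily because charge could flow onto O5 and the carbonyl. The forecaster pictured C9 sharing its developing p orbital with C7 as that bond stretched. C6-C2 was expected to be the stiffer bond and to let go only when the diene at the other end had partly set up. The carbon-oxygen bond should therefore run ahead of the carbon-carbon bond along the path. The forecaster expected the oxazole ring to help a little by extending the conjugation of the emerging diene. It thought the trifluoromethyl group would be largely a spectator. The forecaster reasoned that the loss of so stable a small molecule would set the height of the barrier. The forecaster judged that bond breaking and double-bond making would both have come a good way at the saddle point, so the transition state should lie roughly midway.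

That leaves four things to look for along the path: how many stages it has, where its summit lies, how high that summit is, and which of the two breaking bonds moves first. The two distances to keep in view are C6-C2 and C9-O5, with the energy read beside them. Unless something else is named, an energy here is an electronic energy at B3LYP-D3(BJ)/def2-SVP in the gas phase, and a barrier is counted from the minimum at the reactant end of the path.

First, the shape of the path. The blind forecast that the path would run in one stage holds: the path has a single stage.

What do the two breaking bonds look like close to the summit? At 49% of the stretch of the path in which the bonds change the electronic energy at B3LYP-D3(BJ)/def2-SVP in the gas phase is 40.5 kcal/mol above the minimum at the reactant end of the path, with C6-C2 at 1.73 Å (bond order 0.66), C9-O5 at 2.15 Å (0.32).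

And where is the summit itself? The transition state lies at 53% of the stretch of the path in which the bonds change. The blind forecast that the transition state would be central holds: judged by how far the bond changes have come, the transition state is central.

Now the height of that summit. The saddle point stands at a barrier of 40.9 kcal/mol in electronic energy above the minimum at the reactant end of the path at B3LYP-D3(BJ)/def2-SVP in the gas phase. The same geometry also carries a barrier of 47.0 kcal/mol in electronic energy above the minimum at the reactant end of the path at ωB97M-V/def2-TZVP//B3LYP-D3(BJ)/def2-SVP in the gas phase. The blind forecast of 34.0 kcal/mol for the barrier in electronic energy above the minimum at the reactant end of the path at B3LYP-D3(BJ)/def2-SVP in the gas phase was 6.9 kcal/mol too low.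

Next comes the sequence of the two breaks, taken from the place where each bond has gone through the middle of its change. C9-O5 reaches half of its change at 40% of the stretch of the path in which the bonds change, and C6-C2 reaches half of its change at 61% of that stretch. The blind forecast that C9-O5 would change before C6-C2 along the path holds: along the path C6-C2 lags behind C9-O5.

What is left of the two bonds at the far edge of the stretch? At 100% of the stretch of the path in which the bonds change the electronic energy at B3LYP-D3(BJ)/def2-SVP in the gas phase is 20.0 kcal/mol above the minimum at the reactant end of the path, with C6-C2 at 2.36 Å (bond order 0.08), C9-O5 at 2.48 Å (0.02). The point at 100% of that stretch is not the path's end: its energy stands 20.3 kcal/mol above the minimum at the product end of the path. The calculation finds a reaction energy in electronic energy between the minima at the two ends of the path at B3LYP-D3(BJ)/def2-SVP in the gas phase that comes to -0.3 kcal/mol.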